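`CN(C)c1cc[c:3]([CH-:1][O:8][CH2:4][CH:6]=[CH2:2])cc1`

Let us start with the bonds on the board. C2-C1 forms and C4-O8 breaks. C6-C4 rises to a double bond, and C2-C6 drops to a single bond. In the reactant `[CH2:2]=[CH:6][CH2:4][O:8][CH-:1][c:3]1ccc(N(C)C)cc1` the negative charge is drawn on C1, which is bonded to O8 and to C3 of the ring bearing the dimethylamino group. O8 links on to the three-carbon chain C4, C6, C2, with its double bond at the far end. In the product `[CH2:4]=[CH:6][CH2:2][C@@H:1]([O-:8])[c:3]1ccc(N(C)C)cc1` the charge is drawn on O8, and the chain is attached to C1 through C2.

As drawn, from left to right, this step is a [2,3]-Wittig rearrangement.

So we have one saddle point to talk about and several ways of quoting its height. What is that height in bare electronic energy? How far does it move as we pass from one kind of energy to the next? And from which minimum do we count?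

We fix our convention: what follows is electronic energy at ωB97M-V/def2-TZVP on geometries from B3LYP-D3(BJ)/def2-SVP in the gas phase wherever nothing else is named, with each barrier counted from the reactant at its lowest located minimum. For this saddle point we write down a barrier of 10.9 kcal/mol in electronic energy above the reactant at its lowest located minimum at ωB97M-V/def2-TZVP//B3LYP-D3(BJ)/def2-SVP in the gas phase.

Now the zero-point energy enters, and the calculation has a barrier of 10.1 kcal/mol in electronic energy with zero-point energy above the reactant at its lowest located minimum at ωB97M-V/def2-TZVP//B3LYP-D3(BJ)/def2-SVP in the gas phase. Going from electronic energy to electronic energy with zero-point energy at B3LYP-D3(BJ)/def2-SVP in the gas phase moves the barrier, counted from the reactant at its lowest located minimum, by 0.8 kcal/mol, which counts as about the same.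

Enthalpy is the next kind on the board, with a barrier of 9.9 kcal/mol in enthalpy above the reactant at its lowest located minimum at ωB97M-V/def2-TZVP//B3LYP-D3(BJ)/def2-SVP in the gas phase. Going from electronic energy to enthalpy at B3LYP-D3(BJ)/def2-SVP in the gas phase lowers the barrier, counted from the reactant at its lowest located minimum, by 1.1 kcal/mol.

Then we turn to free energy, and the harmonic treatment yields a barrier of 10.1 kcal/mol in free energy (harmonic, 1 atm) above the reactant at its lowest located minimum at ωB97M-V/def2-TZVP//B3LYP-D3(BJ)/def2-SVP in the gas phase. Going from electronic energy to free energy (harmonic, 1 atm) at B3LYP-D3(BJ)/def2-SVP in the gas phase moves the barrier, counted from the reactant at its lowest located minimum, by 0.8 kcal/mol, which counts as about the same.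

Treating the low modes after Grimme, we write a barrier of 10.3 kcal/mol in free energy (low modes after Grimme, 1 atm) above the reactant at its lowest located minimum at ωB97M-V/def2-TZVP//B3LYP-D3(BJ)/def2-SVP in the gas phase. Going from electronic energy to free energy (low modes after Grimme, 1 atm) at B3LYP-D3(BJ)/def2-SVP in the gas phase moves the barrier, counted from the reactant at its lowest located minimum, by 0.7 kcal/mol, which counts as about the same.

That leaves the standard state. The standard state is the reference concentration at which each dissolved species is taken to stand when its free energy is quoted. With the harmonic treatment we now have a barrier of 10.1 kcal/mol in free energy (harmonic, 1 M) above the reactant at its lowest located minimum at ωB97M-V/def2-TZVP//B3LYP-D3(BJ)/def2-SVP in the gas phase. With the low modes after Grimme, the board carries a barrier of 10.3 kcal/mol in free energy (low modes after Grimme, 1 M) above the reactant at its lowest located minimum at ωB97M-V/def2-TZVP//B3LYP-D3(BJ)/def2-SVP in the gas phase.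

Now the zero of the count. So far each count has started from the zero named in our convention. The path has a minimum of its own at its reactant end. The board then carries a barrier of 8.8 kcal/mol in electronic energy above the minimum at the reactant end of the path at ωB97M-V/def2-TZVP//B3LYP-D3(BJ)/def2-SVP in the gas phase.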